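The forecaster pictured a four-centre exchange on seeing `[H]/N=[C:5](/C)[NH2:3].[H]/N=[CH:2]/[N:7](C)O>>[H]/N=[C:5](/C)[N:7](C)O.[H]/N=[CH:2]/[NH2:3]`. It thought that the two molecules would trade their amino substituents in one motion. Partner A is `[H]/N=[C:5](/C)[NH2:3]`, which bears N3 and C5, and partner B is `[H]/N=[CH:2]/[N:7](C)O`, which bears C2 and N7. N7-C5 and C2-N3 form, and C5-N3 and N7-C2 break.

How high should the climb be? The forecaster reasoned that the exchange would be costly because both nitrogen lone pairs would have to approach carbon at poor angles. It argued that the partial bonds would all be weak at once.

How far should the bonds at N7 stretch? The forecaster judged that the hydroxyl group on N7 would make N7-C2 the easier bond to break. It expected the methyl group on C5 to make that carbon the less open electrophile, and forming N7-C5 should then be the difficult event. The forecaster pictured N7-C2 as already well stretched at the saddle point, and it expected N7-C5 to be somewhat longer still.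

Where on the path should the saddle point lie? The forecaster concluded that it would sit in the middle because the breaking and forming bonds should be comparable in length and the energy balance should be nearly even.

The calculation now takes up these questions, beginning with the height of the climb. Energies are given in electronic energy at ωB97M-V/def2-TZVP//B3LYP-D3(BJ)/def2-SVP in the gas phase, unless something else is named, and a barrier is counted from the complex of the two partners. The two ends of the path are separated by a reaction energy of 3.6 kcal/mol in electronic energy between the minima at the two ends of the path at ωB97M-V/def2-TZVP//B3LYP-D3(BJ)/def2-SVP in the gas phase. Split by partner, the 31.3 kcal/mol of electronic energy to distort partner A, the 88.8 kcal/mol of electronic energy to distort partner B and the electronic interaction energy of -56.8 kcal/mol between them add up to the barrier of 63.3 kcal/mol in electronic energy above the separated molecules at B3LYP-D3(BJ)/def2-SVP in the gas phase. From the complex, the calculation arrives at a barrier of 76.5 kcal/mol in electronic energy above the complex of the two partners at ωB97M-V/def2-TZVP//B3LYP-D3(BJ)/def2-SVP in the gas phase. The blind forecast of 48.0 kcal/mol for the barrier in electronic energy above the complex of the two partners at ωB97M-V/def2-TZVP//B3LYP-D3(BJ)/def2-SVP in the gas phase came out 28.5 kcal/mol too low.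

What do the bonds at N7 look like? For the forming bond, the optimised path has N7-C5 at 1.39 Å at the product end of the path and N7-C5 at 1.86 Å at the transition state. The forecast of 2.05 Å for N7-C5 came out 0.19 Å too long. The breaking bond runs from N7-C2 at 1.36 Å at the reactant end of the path to N7-C2 at 1.81 Å at the transition state. The forecast of 1.95 Å for N7-C2 came out 0.14 Å too long, which counts as a hit. At the other two bonds of the ring, C5-N3 at the transition state, 1.62 Å, is longer than C2-N3, 1.52 Å.

What moves at the saddle point? The optimised structure carries a single imaginary frequency of 336i cm-1. Of the stretching of the four forming and breaking bonds in the imaginary mode, N7-C5 makes up 45%, and of the stretching of the four forming and breaking bonds in the imaginary mode, N7-C2 makes up 30%.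

What passes between the partners? By bond order is meant the Wiberg bond order in the IAO basis, by charge the IAO charge, at B3LYP-D3(BJ)/def2-SVP. In the calculation, partner A has given up 0.21 e of charge at the transition state, and partner B has taken up 0.21 e of charge at the transition state. The frontier orbitals stand beside this: the gap from the HOMO of partner A to the LUMO of partner B at B3LYP-D3(BJ)/def2-SVP, 6.7 eV, is smaller than the gap from the HOMO of partner B to the LUMO of partner A at B3LYP-D3(BJ)/def2-SVP, 7.1 eV. N3 carries -0.48 e on N3 at the reactant end of the path and then -0.27 e on N3 at the transition state.

How far has each bond come on its way? C2-N3 has made 68% of its change in bond order, and N7-C2 has made 59% of its change in bond order. N7-C5 has made 41% of its change in bond order, and C5-N3 has made 41% of its change in bond order. The four forming and breaking bonds have made 52% of their change in bond order on average, and the calculation assigns a synchronicity of 0.85 at the transition state. The blind forecast that the transition state would be central holds: the saddle point is central.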